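Question: trace the step `F[C:8]1=[C:5](c2ccccn2)[O:3][C:9](=[O:6])[C:10]1=[O:2]>>[O+:6]#[C-:9].F[C:8]([C:5](c1ccccn1)=[O:3])=[C:10]=[O:2]` along its path, from the reactant end to the product end, and name the bonds that change, their sequence, the place of the transition state and the height of the barrier.

At the reactant end stands `F[C:8]1=[C:5](c2ccccn2)[O:3][C:9](=[O:6])[C:10]1=[O:2]`. Its ring has five members. The ring atoms are C8, C5, O3, C9 and C10. C8 carries the fluorine atom and C5 carries the pyridine ring, attached through the ring carbon next to nitrogen. C8 and C5 share the double bond of the ring. O3 links C5 to C9. C9 carries the carbonyl oxygen O6, C10 carries the carbonyl oxygen O2, and C9 is bonded to C10, which is also bonded to C8.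

The right-hand side holds `[C-:9]#[O+:6]`, which contains C9 and O6, and `[O:2]=[C:10]=[C:8](F)[C:5](=[O:3])c1ccccn1`, which contains the rest of the atoms. The step drawn here, read from left to right, is a loss of carbon monoxide from a furan-2,3-dione to an alpha-oxoketene. Reading the two sides against each other, two bonds must break: O3-C9 and C9-C10. C9 then leaves the ring with O6 attached. Of the bonds that remain, O3-C5 rises to a double bond, C10-C8 rises to a double bond, C9-O6 rises to a triple bond, and C8-C5 drops to a single bond. On the right, C10 stands between C8 and O2, and O3 is the carbonyl oxygen on C5.

For the path itself, two conventions apply. Energies are given in electronic energy at B3LYP-D3(BJ)/def2-SVP in the gas phase and a barrier is counted from the minimum at the reactant end of the path, unless something else is named. Bond orders are Wiberg bond orders in the IAO basis. The path has a single stage.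

Look at O3, C9 and C10, the atoms of the two breaking bonds: 51% of the way along the stretch of the path in which the bonds change, the electronic energy at B3LYP-D3(BJ)/def2-SVP in the gas phase lies 35.8 kcal/mol above the minimum at the reactant end of the path; O3-C9 measures 2.15 Å (bond order 0.21), C9-C10 measures 2.08 Å (0.36).

Do O3-C9 and C9-C10 change together or one after the other? Along the path O3-C9 changes before C9-C10. For each bond there is a mark on the path: O3-C9 reaches half of its change at 24% of the stretch of the path in which the bonds change, and C9-C10 reaches half of its change at 45% of that stretch.

Where does the transition state lie? The transition state lies at 59% of that stretch. At that saddle point the calculation arrives at a barrier that comes to 36.0 kcal/mol in electronic energy above the minimum at the reactant end of the path at B3LYP-D3(BJ)/def2-SVP in the gas phase. Beside it stands a barrier that comes to 33.7 kcal/mol in electronic energy above the minimum at the reactant end of the path at ωB97M-V/def2-TZVP//B3LYP-D3(BJ)/def2-SVP in the gas phase.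

Which of the two bonds has come further at the transition state? At the transition state, C9-C10 is less advanced than O3-C9. And how far have the two come there? At the transition state the two breaking bonds stand, on average, at 77% of their change in bond order; under 40% counts as early and over 60% as late, so it is late; the per cent of the stretch measures something else, the place on the way.

Beyond the saddle point, the same three atoms come up again: 98% of the way along the stretch of the path in which the bonds change, the electronic energy at B3LYP-D3(BJ)/def2-SVP in the gas phase lies 33.4 kcal/mol above the minimum at the reactant end of the path; O3-C9 measures 2.52 Å (bond order 0.07), C9-C10 measures 2.70 Å (0.05). The point at 98% of that stretch is not the path's end: its energy stands 5.8 kcal/mol above the minimum at the product end of the path. The calculation gives a reaction energy of 27.6 kcal/mol in electronic energy between the minima at the two ends of the path at B3LYP-D3(BJ)/def2-SVP in the gas phase.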